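I start with the drawing: `c1coc([C:8]2([C:1](=[O:2])[N-:7][Br:4])CC2)c1>>c1coc([C:8]2([N:7]=[C:1]=[O:2])CC2)c1.[Br-:4]`. The reactant holds two rings, a cyclopropane ring and a furan ring. C8 is a member of the cyclopropane ring. C8 also carries the furan ring, joined through the furan carbon next to the ring oxygen, and it carries C1. C1 is a carbonyl carbon: it holds O2 by a double bond and N7 by a single bond. N7 bears the negative charge as drawn, and it bears Br4. On the right, N7 sits on C8, C1 stands between N7 and O2 with two double bonds, and Br4 is a free bromide ion. The left side is one anion. The right side is two species, a neutral molecule and the ion. The formal charge moves from N7 to Br4.

The step drawn here, read from left to right, is a Hofmann rearrangement of an N-haloamide anion to an isocyanate and a halide ion.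

Now I write down what must change. C8-N7 forms. C8-C1 breaks. N7-Br4 breaks. C1-N7 rises to a double bond. C8 moves its link from C1 to N7, and Br4 leaves as the ion. That is my list, and I hold to it.

Before any number I fix the terms. The level is B3LYP-D3(BJ)/ma-def2-SVP (with p functions on hydrogen) in a conductor-like polarizable continuum model of water, the energies are given in electronic energy and a barrier is counted from the minimum at the reactant end of the path, unless something else is named; the geometries were optimised in that medium too. Charges are IAO charges and bond orders are Wiberg bond orders in the IAO basis.

Now the path, from the reactant end. I watch C8-N7, C8-C1 and N7-Br4. Once 24% of the stretch of the path in which the bonds change lies behind, the electronic energy at B3LYP-D3(BJ)/ma-def2-SVP (with p functions on hydrogen) in a conductor-like polarizable continuum model of water has come to 11.5 kcal/mol above the minimum at the reactant end of the path; C8-N7 measures 2.21 Å (bond order 0.11), C8-C1 measures 1.61 Å (0.75), N7-Br4 measures 2.38 Å (0.61).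

Where does the transition state lie? Early or late is judged here by the bond orders: on average the three forming and breaking bonds have come 42% of their way at the transition state (early under 40%, late over 60%), which makes it central; the place on the way, in per cent of the stretch, is a second measure. 37% of the stretch of the path in which the bonds change lies before the transition state.

How high is that saddle point? The calculation has a barrier of 14.5 kcal/mol at B3LYP-D3(BJ)/ma-def2-SVP (with p functions on hydrogen) in a conductor-like polarizable continuum model of water, in electronic energy, above the minimum at the reactant end of the path. Beside it stands a barrier of 19.6 kcal/mol at ωB97M-V/def2-TZVP//B3LYP-D3(BJ)/ma-def2-SVP (with p functions on hydrogen) in a conductor-like polarizable continuum model of water, in electronic energy, above the minimum at the reactant end of the path.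

Do the three bonds change together or one after the other? Along the path C8-N7 lags behind N7-Br4. N7-Br4 has made half of its change by 31% of the stretch of the path in which the bonds change. C8-C1 has made half of its change by 44% of that stretch. C8-N7 has made half of its change by 54% of that stretch. The path has a single stage.

I turn to N7 once more. The bond to read now is C8-N7, with C8-C1 beside it. Once 74% of the stretch of the path in which the bonds change lies behind, the electronic energy at B3LYP-D3(BJ)/ma-def2-SVP (with p functions on hydrogen) in a conductor-like polarizable continuum model of water has come to 14.3 kcal/mol below the minimum at the reactant end of the path; C8-N7 measures 1.60 Å (bond order 0.77), C8-C1 measures 2.02 Å (0.11), N7-Br4 measures 3.01 Å (0.01). From the point at 74% of that stretch the energy has 27.0 kcal/mol yet to fall to the minimum at the product end of the path. The calculation gives a -41.3 kcal/mol reaction energy at B3LYP-D3(BJ)/ma-def2-SVP (with p functions on hydrogen) in a conductor-like polarizable continuum model of water, in electronic energy, between the minima at the two ends of the path.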